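Two reactions, the trifluoromethyl member first and the bromo member second: `FC(F)(F)[C:1]#[CH:2].Cl[B:5](Cl)[Cl:7]>>FC(F)(F)/[C:1](=[CH:2]/[B:5](Cl)Cl)[Cl:7]` and `Br[C:1]#[CH:2].Cl[B:5](Cl)[Cl:7]>>Cl[B:5](Cl)/[CH:2]=[C:1](/Br)[Cl:7]`.

Each of the two reactions drawn here, read from left to right, is a haloboration of an alkyne, boron and the halogen adding to one side over four centres.

What stays the same in both reactions is the reagent and the bonds it changes. Boron trichloride, with boron labelled B5 and one of its three chlorines labelled Cl7, meets a terminal alkyne whose triple bond runs between C1 and C2. C2 carries the alkyne's hydrogen in both members. C2-B5 forms, C1-Cl7 forms, and B5-Cl7 breaks, so Cl7 leaves boron and lands on the alkyne carbon that boron does not take. C2-C1, a triple bond in the alkyne, is a double bond in the product. The other two chlorines stay on B5.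

One group separates the members. The trifluoromethyl member has a trifluoromethyl group on C1, held through its carbon; the bromo member has a bromine atom in that spot. Either way the changed group sits directly on C1, an atom that gains the new bond to Cl7, and next to C2, where boron attaches. Each product is an alkenyl dichloroborane: C2 holds the hydrogen and B5 with its two chlorines, and C1 holds Cl7 and the changed group. As drawn, B5 and Cl7 stand on one side of the double bond, and the changed group stands across it from B5.

The barriers are told in electronic energy, in the gas phase; either member's barrier starts from the separated molecules; each structure is the one optimised at B3LYP-D3(BJ)/def2-SVP, whatever the level of its energy; gaps of 1.0 kcal/mol or less are left uncalled.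

The trifluoromethyl member comes to a barrier of 26.3 kcal/mol at M06-2X/def2-TZVP, the bromo member to one of 20.9 kcal/mol: the two lie 5.4 kcal/mol apart, and the bromo member has the lower barrier.

At ωB97M-V/def2-TZVP the barrier is 24.1 kcal/mol for the trifluoromethyl member and 18.2 kcal/mol for the bromo member: the bromo member has the lower one, by 5.9 kcal/mol.

The change from M06-2X/def2-TZVP to ωB97M-V/def2-TZVP moves the trifluoromethyl member's barrier by -2.2 kcal/mol and the bromo member's by -2.7 kcal/mol; with its sign, as the bromo member's barrier less the trifluoromethyl member's, the gap reads -5.4 kcal/mol and then -5.9 kcal/mol: a move of 0.5 kcal/mol.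

Taking the counted pairs of the class together, 35 pairs of 39 reactions, a gap moves by 0.4 kcal/mol in the median where a barrier moves by 2.4 kcal/mol (sizes alone), and by 0.6 kcal/mol or less in eight pairs of ten; 29 of the pairs have a gap that is called at M06-2X/def2-TZVP: at ωB97M-V/def2-TZVP the order is kept in 28 of these, turned round in none and too close to call in 1; this pair is one of those counted.

Where a further pair of the class comes in, the estimate of the gap at ωB97M-V/def2-TZVP is the gap at M06-2X/def2-TZVP, to within 0.6 kcal/mol in eight cases of ten; against a gap's 0.4 kcal/mol, a barrier's own median move is 2.4 kcal/mol: twice as much or more; these numbers are on the change of level alone, not on how true either level is.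

Here the gap moves by 0.5 kcal/mol and so lies within the 0.6 kcal/mol that eight of ten keep; the bromo member has the lower barrier at M06-2X/def2-TZVP and at ωB97M-V/def2-TZVP alike: the order holds.

How often such an estimate holds was counted on some computed cases of the class; for further cases it may hold less often.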